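Which bond has to be made and which broken in `Fc1c(F)c(F)c([CH2:2]/[CH:6]=[CH:4]\[CH:3]=[CH2:1])c(F)c1F>>Fc1c(F)c(F)c(/[CH:2]=[CH:6]\[CH:4]=[CH:3]/[CH3:1])c(F)c1F`, H2-C1 or H2-C2?

The step drawn here, read from left to right, is a [1,5]-sigmatropic hydrogen shift.

H2-C2 breaks and H2-C1 forms. H2 is the one atom that changes its neighbour, and the five carbons C2, C6, C4, C3 and C1 stay linked in that order as one open chain.

What is the reactant? It is a six-membered carbon ring with five fluorine atoms, and its sixth ring carbon carries the open chain through C2. That chain is a conjugated diene with a methylene group at one end. C6 and C4 are joined by a cis double bond, C4-C3 is single, and C3 and C1 are joined by a double bond at the far end.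

What sits at the two reacting ends? C2 holds the fluorinated ring, C6, H2 and a second hydrogen. C1 is a methylene end with two hydrogens, H2 not yet among them, and carries no other group. C6, C4 and C3 each bear one hydrogen.

What happens to the bonds along the chain? C2-C6 rises to a double bond and C4-C3 rises to a double bond. C6-C4 drops to a single bond and C3-C1 drops to a single bond.

What is new in the product? The two double bonds now start at C2, which bears the ring and one hydrogen, and both are cis as drawn. C1 is a methyl group, with the former H2 as its third hydrogen.

Counted from the reactant at its lowest located minimum: electronic energies, gas phase, geometries from B3LYP-D3(BJ)/def2-SVP throughout. +1.6 kcal/mol: by so much this step's barrier moves from B3LYP-D3(BJ)/def2-SVP, 36.2 kcal/mol, to B3LYP-D3(BJ)/def2-TZVP, 37.8 kcal/mol. Over 502 steps of the class, computed alike, that change has a median of +1.4 kcal/mol; its middle eight tenths run from +0.7 kcal/mol to +1.9 kcal/mol: this step lies inside that span. The barrier at B3LYP-D3(BJ)/def2-SVP with the class's median added came within 0.7 kcal/mol of the barrier at B3LYP-D3(BJ)/def2-TZVP in eight of ten or more of these steps: allow for as much on a next step of the class. This step's own sum, 37.6 kcal/mol, misses its barrier at B3LYP-D3(BJ)/def2-TZVP by 0.2 kcal/mol: within the allowance.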